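In `CC[c:6]1[cH:1][cH:9][cH:2]o1` a five-membered ring holds one oxygen and four carbons. C6 carries an ethyl group and is bonded to the ring oxygen; C2, on the other side of the oxygen, carries only hydrogen, as do C9 and C1. In `N#C/[CH:3]=[CH:7]/Cl` the double bond C7-C3 bears a chlorine atom on C7 and a cyano group on C3, on opposite sides. The product `CC[C@:6]12[CH:1]=[CH:9][C@H:2](O1)[C@@H:3](C#N)[C@@H:7]2Cl` tells what must happen. C6-C7 forms and C2-C3 forms, so the chlorine-bearing carbon ends up next to the ethyl-bearing one. C6-C1 drops to a single bond, C9-C2 drops to a single bond, C7-C3 drops to a single bond, and C1-C9 rises to a double bond. At the transition state the reacting atoms form a ring of six atoms, in the endo arrangement. How high does this saddle point lie, and how does the answer depend on the kind of energy and on the starting point of the count? A convention comes before any value: barriers are counted from the separated molecules; unless something else is named they are given in electronic energy, in the gas phase, at ωB97M-V/def2-TZVP//B3LYP-D3(BJ)/def2-SVP. In that convention the calculation finds a 19.5 kcal/mol barrier in electronic energy above the separated molecules at ωB97M-V/def2-TZVP//B3LYP-D3(BJ)/def2-SVP in the gas phase. Zero-point energy is the vibrational energy that a molecule keeps even in its lowest vibrational state. With it included, the same saddle point stands for a 20.8 kcal/mol barrier in electronic energy with zero-point energy above the separated molecules at ωB97M-V/def2-TZVP//B3LYP-D3(BJ)/def2-SVP in the gas phase. The thermal terms come next, and going from electronic energy to enthalpy at B3LYP-D3(BJ)/def2-SVP in the gas phase moves the barrier, counted from the separated molecules, by 0.5 kcal/mol, which counts as about the same. What does the step to free energy do? Computed with all modes harmonic, the result is a 34.3 kcal/mol barrier in free energy (harmonic, 1 atm) above the separated molecules at ωB97M-V/def2-TZVP//B3LYP-D3(BJ)/def2-SVP in the gas phase. Changing the treatment of the low modes leads to a 34.7 kcal/mol barrier in free energy (low modes after Grimme, 1 atm) above the separated molecules at ωB97M-V/def2-TZVP//B3LYP-D3(BJ)/def2-SVP in the gas phase. Changing the standard state as well leads to a 32.8 kcal/mol barrier in free energy (low modes after Grimme, 1 M) above the separated molecules at ωB97M-V/def2-TZVP//B3LYP-D3(BJ)/def2-SVP in the gas phase. From where else can the count start? For the other starting point the optimised structures yield a 24.8 kcal/mol barrier in electronic energy above the complex of the two partners at ωB97M-V/def2-TZVP//B3LYP-D3(BJ)/def2-SVP in the gas phase. The free-energy counterpart is a 27.5 kcal/mol barrier in free energy (low modes after Grimme, 1 M) above the complex of the two partners at ωB97M-V/def2-TZVP//B3LYP-D3(BJ)/def2-SVP in the gas phase. How far apart do the two zeros lie at the level of the geometries? There, counted from the complex of the two partners the barrier in electronic energy at B3LYP-D3(BJ)/def2-SVP in the gas phase is 7.2 kcal/mol higher than counted from the separated molecules. One caution: in a basis of this size each partner borrows the other's basis functions once the two are close, which lowers the complex and the transition state by a few kcal/mol against the separated molecules (basis-set superposition).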